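`F[C:1](=[CH2:8])[CH:9]=[O:5].C1C[CH:7]=[CH:3]O1>>F[C:1]1=[CH:9][O:5][C@@H:3]2OCC[C@@H:7]2[CH2:8]1`

`CC[C:1](=[CH2:8])[CH:9]=[O:5].C1C[CH:7]=[CH:3]O1>>CC[C:1]1=[CH:9][O:5][C@H:3]2OCC[C@H:7]2[CH2:8]1`

Each of the two reactions drawn here, read from left to right, is a hetero-Diels-Alder reaction of a heterodiene with an alkene.

The fluoro member and the ethyl member share one alkene and one set of reacting atoms. The alkene is a ring of five atoms, four carbons and one oxygen; its double bond joins C7 and C3, and C3 is attached to the ring oxygen. The other molecule in each reaction is an unsaturated aldehyde, whose four reacting atoms run in a chain: O5, C9, C1 and the methylene end C8, with double bonds between O5 and C9 and between C1 and C8. In both reactions two bonds form, C8-C7 and O5-C3. C7-C3 drops to a single bond. C9-O5 drops to a single bond. C8-C1 drops to a single bond. C1-C9 rises to a double bond. The one group that differs sits on C1: a fluorine atom in the fluoro member, an ethyl group in the ethyl member. C1 is an inner atom of the chain; it takes part in neither new bond, and it stands next to C8, which does. Each product has a new six-membered ring of O5, C9, C1, C8, C7 and C3, fused to the five-membered ring through C7 and C3. The group stays on C1, now double-bonded to C9, and C3 carries two oxygens.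

Which barrier is the lower is said only for gaps over 1.0 kcal/mol; every barrier below is computed at B3LYP-D3(BJ)/def2-SVP in the gas phase; for either member a barrier is the height above the separated molecules; the geometries come from B3LYP-D3(BJ)/def2-SVP for both kinds of energy, the harmonic frequencies from the same level; 298.15 K and 1 atm, ideal gas, are the conditions of the free energies; the free energy, unlike the electronic energy, counts that two separate molecules give up free motion to reach one saddle point.

The barriers in electronic energy are 11.0 kcal/mol for the fluoro member and 13.8 kcal/mol for the ethyl member; the gap is 2.8 kcal/mol, and the lower barrier is the fluoro member's.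

In free energy one finds a barrier of 26.6 kcal/mol for the fluoro member and of 28.6 kcal/mol for the ethyl member, a gap of 2.0 kcal/mol with the fluoro member as the lower.

Between electronic energy and free energy the two barriers move by +15.6 kcal/mol (the fluoro member) and +14.8 kcal/mol (the ethyl member); the gap, the ethyl member's barrier less the fluoro member's, goes from +2.8 kcal/mol to +2.0 kcal/mol: a move of 0.8 kcal/mol.

With 110 pairs of 138 reactions of this class counted, by size, the median move is 14.5 kcal/mol for a barrier and 0.2 kcal/mol for a gap, and eight gaps of ten move by 0.4 kcal/mol or less; of the 65 pairs whose gap is called in electronic energy, the order in free energy is the same in 64, the reverse in none and too close to call in 1; this pair is one of those counted.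

Turning to a further pair of the class, the gap in electronic energy stands for the gap in free energy, give or take 0.4 kcal/mol in eight cases of ten; a barrier by itself moves by 14.5 kcal/mol in the median, at least twice as far as a gap (0.2 kcal/mol); the 0.4 kcal/mol comes from the spread of the gaps' moves and says nothing of the error of the harmonic treatment.

The gap of this pair moves by 0.8 kcal/mol, which lies beyond the 0.4 kcal/mol that covers eight cases of ten; the order of the two holds, with the fluoro member the lower in electronic energy as in free energy.

How often such an estimate holds was counted on some computed cases of the class; for further cases it may hold less often.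

Outside that comparison, on the same geometries, the more reliable ωB97M-V/def2-TZVP gives electronic barriers of 19.2 kcal/mol for the fluoro member and 21.2 kcal/mol for the ethyl member.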